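How high is the barrier of this step, and how much does that number depend on the level of theory?

Let us begin with the bonds: in `C[Si](C)(C)/[CH:9]=[CH:6]\[CH:5]=[CH2:7].FC[CH:1]=[O:3]>>C[Si](C)(C)[C@H:9]1[CH:6]=[CH:5][CH2:7][C@H:1](CF)[O:3]1`, two bonds have to be made, C7-C1 and C9-O3. C1-O3 drops to a single bond, C7-C5 drops to a single bond, C6-C9 drops to a single bond, and C5-C6 rises to a double bond. In the product, O3, C1, C7, C5, C6 and C9 make up a six-membered ring, with the trimethylsilyl group on C9 and the fluoromethyl group on C1. As drawn, from left to right, this step is a hetero-Diels-Alder reaction of a diene with a heterodienophile.

At the saddle point the reacting atoms form a ring of six atoms, and its shape is endo. That saddle point and the minima on both sides were optimised at B3LYP-D3(BJ)/def2-SVP, and each other level in this answer is a single point on those geometries.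

Now we can put the open questions. How far does the barrier shift when the energy is taken at another level? How high is the barrier at each level? And what is the energy of the product against the reactants? The level is B3LYP-D3(BJ)/def2-SVP in the gas phase, the energies are given in electronic energy and a barrier is counted from the separated molecules, unless something else is named.

Take the shifts one level at a time. Going from B3LYP-D3(BJ)/def2-SVP to M06-2X/def2-TZVP//B3LYP-D3(BJ)/def2-SVP, in electronic energy in the gas phase, raises the barrier, counted from the separated molecules, by 6.7 kcal/mol. For the remaining level, going from B3LYP-D3(BJ)/def2-SVP to PBE0-D3(BJ)/def2-TZVP//B3LYP-D3(BJ)/def2-SVP, in electronic energy in the gas phase, raises the barrier, counted from the separated molecules, by 2.8 kcal/mol.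

What are the barriers themselves, in the same order of levels? With the saddle point and the minima on both sides kept as optimised at B3LYP-D3(BJ)/def2-SVP, the barrier in electronic energy above the separated molecules in the gas phase comes to 17.2 kcal/mol at B3LYP-D3(BJ)/def2-SVP, 23.9 kcal/mol at M06-2X/def2-TZVP and 20.0 kcal/mol at PBE0-D3(BJ)/def2-TZVP.

The reaction energies come in a list of their own. The calculation gives a reaction energy of -29.3 kcal/mol between the separate, relaxed molecules of the two sides, in electronic energy at B3LYP-D3(BJ)/def2-SVP in the gas phase. Next comes a reaction energy of -29.1 kcal/mol between the separate, relaxed molecules of the two sides, in electronic energy at M06-2X/def2-TZVP//B3LYP-D3(BJ)/def2-SVP in the gas phase. The third entry is a reaction energy of -30.8 kcal/mol between the separate, relaxed molecules of the two sides, in electronic energy at PBE0-D3(BJ)/def2-TZVP//B3LYP-D3(BJ)/def2-SVP in the gas phase.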